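One bond is made and one is broken in the reaction `[H]/[N:5]=[C:9]([O:4]C)/[C:8](O)=[C:3](\C)N>>C[O:4][C:3](C)(N)[C:8](O)=[C:9]=[NH:5]`. C3-O4 is the new bond. C9-O4 breaks. In this step, as in every member of its class, a carbon-oxygen bond forms, a carbon-oxygen bond breaks, a carbon-carbon single bond becomes a double bond and a carbon-carbon double bond becomes a single bond; the members are steps that start from one molecule, all from two public data sets and recomputed here. Membership goes by the changing bonds and by which of them share an atom, not by what else the molecule bears; the largest member has 10 non-hydrogen atoms. The reactant has an open chain of four carbon atoms, with no ring as drawn. C9 is the carbon of a methyl imidate: it bears the oxygen O4 of the methoxy group, a double bond to N5, which carries one hydrogen, and a single bond to C8. C8 bears a hydroxyl group and a double bond to C3. This alkene is an enol at C8. It is also an enamine at C3, which carries an amino group and a methyl group. In the step, the methoxy oxygen O4 exchanges C9 for C3 as the carbon that holds it. C8-C3 drops to a single bond, and C9-C8 rises to a double bond. The product is a ketenimine, with a cumulated chain of C8, C9 and N5 that is new in the molecule. C9 now bears only C8 and N5, while C3 now bears four single bonds: to O4, to C8, to the amino group and to the methyl group. At the saddle point, C3, O4, C9 and C8 form a four-membered ring, and N5 lies outside it. The two barriers told here count from the minimum at the reactant end of the path; in this class one molecule passes through the saddle point; all at B3LYP-D3(BJ)/def2-SVP, geometries and harmonic frequencies too, as an ideal gas at 298.15 K and 1 atm. The Gibbs free energy of activation is the electronic barrier plus the changes in zero-point energy and thermal enthalpy, plus the entropy term, which is minus the temperature times the change in entropy. A correction of -3.2 kcal/mol leads from this step's barrier of 64.1 kcal/mol in electronic energy to 60.9 kcal/mol in free energy. The entropy term alone comes to -0.2 kcal/mol: a single molecule keeps its translation and nearly all its rotation on the way to the saddle point. Counted over 284 of the class's steps, the correction has a median of -2.2 kcal/mol; the middle four fifths reach from -3.3 kcal/mol to -0.7 kcal/mol; the step told here lies inside that range. For a further step of the class: its electronic barrier less 2.2 kcal/mol, margin 1.5 kcal/mol: enough in at least four of five counted steps. Applied here the rule yields 61.9 kcal/mol, the calculation 60.9 kcal/mol; that leaves 1.0 kcal/mol, which is inside the margin.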